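How many ways can these two molecules join, and how do those ways compare once the barriers are in hand?

Begin with the ring of six atoms in which the bonds change: four carbons come from one molecule and two from the other. One molecule is `O=[N+]([O-])/[CH:1]=[CH:3]/[CH:7]=[CH2:6]`, a chain of four carbons, C1, C3, C7 and C6 in that order, with the nitro group on C1 and a methylene end at C6. The other is `C[C:5](C)=[CH:2]C=O`, where C5 carries two methyl groups and C2 carries the formyl group, with the double bond C2-C5 joining them.

Both ends of the chain need a partner, and each of C1 and C6 can bond to C2 or to C5. That is the fork. In the meta pairing, C6-C2 and C1-C5 are the two new bonds: `O=[N+]([O-])/[CH:1]=[CH:3]/[CH:7]=[CH2:6].C[C:5](C)=[CH:2]C=O>>C[C:5]1(C)[C@H:1]([N+](=O)[O-])[CH:3]=[CH:7][CH2:6][C@H:2]1C=O`. In the ortho pairing, C6-C5 and C1-C2 are the two new bonds: `O=[N+]([O-])/[CH:1]=[CH:3]/[CH:7]=[CH2:6].C[C:5](C)=[CH:2]C=O>>C[C:5]1(C)[CH2:6][CH:7]=[CH:3][C@@H:1]([N+](=O)[O-])[C@H:2]1C=O`. Whichever pairing it is, a ring of six members closes, C3-C7 gains double-bond character, and C6-C7, C3-C1 and C2-C5 each drop to a single bond.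

Each pairing then comes in two shapes, named by the formyl group: endo when it points towards the diene's two inner carbons, exo when it points away from them. That gives four names: exo meta, endo ortho, exo ortho and endo meta.

Three questions stay open. How far have the new bonds come at each transition state? How high is each barrier? And what goes with the barrier among the four?

Take the new bonds. Charges are IAO charges and bond orders are Wiberg bond orders in the IAO basis, at B3LYP-D3(BJ)/def2-SVP. For the meta pair, the two forming bonds have made 35% of their change in bond order on average at the transition state of the exo meta path, and the two forming bonds have made 35% of their change in bond order on average at the transition state of the endo meta path. For the ortho pair, the two forming bonds have made 37% of their change in bond order on average at the transition state of the endo ortho path, and the two forming bonds have made 36% of their change in bond order on average at the transition state of the exo ortho path. Read across the four, the transition state is early in all four paths.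

Now the energies. Unless the sentence names something else, read every energy as electronic energy at ωB97M-V/def2-TZVP on geometries from B3LYP-D3(BJ)/def2-SVP in the gas phase and every barrier as measured from the separated molecules. Taking the names in turn, the calculation arrives at a barrier of 20.0 kcal/mol in electronic energy above the separated molecules at ωB97M-V/def2-TZVP//B3LYP-D3(BJ)/def2-SVP in the gas phase on the exo meta path. Next comes a barrier of 20.9 kcal/mol in electronic energy above the separated molecules at ωB97M-V/def2-TZVP//B3LYP-D3(BJ)/def2-SVP in the gas phase on the endo ortho path. Then comes a barrier of 21.2 kcal/mol in electronic energy above the separated molecules at ωB97M-V/def2-TZVP//B3LYP-D3(BJ)/def2-SVP in the gas phase on the exo ortho path. The remaining path shows a barrier of 19.5 kcal/mol in electronic energy above the separated molecules at ωB97M-V/def2-TZVP//B3LYP-D3(BJ)/def2-SVP in the gas phase on the endo meta path.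

Set the two meta paths side by side: the barrier in electronic energy above the separated molecules at ωB97M-V/def2-TZVP//B3LYP-D3(BJ)/def2-SVP in the gas phase of the exo meta path and that of the endo meta path lie 0.5 kcal/mol apart, which counts as about the same. The endo meta path and the exo meta path lie too close to name a winner. Across the pairings, the barrier in electronic energy above the separated molecules at ωB97M-V/def2-TZVP//B3LYP-D3(BJ)/def2-SVP in the gas phase on the endo meta path, 19.5 kcal/mol, is lower than that on the endo ortho path, 20.9 kcal/mol. The barrier in electronic energy above the separated molecules at ωB97M-V/def2-TZVP//B3LYP-D3(BJ)/def2-SVP in the gas phase on the exo ortho path, 21.2 kcal/mol, is higher than that on the exo meta path, 20.0 kcal/mol. The series covers a range of 1.7 kcal/mol between the lowest and the highest value of the barrier in electronic energy above the separated molecules at ωB97M-V/def2-TZVP//B3LYP-D3(BJ)/def2-SVP in the gas phase in the series. Turning to the products, in rising order of the reaction energy in electronic energy between the separate, relaxed molecules of the two sides at ωB97M-V/def2-TZVP//B3LYP-D3(BJ)/def2-SVP in the gas phase: the exo ortho path, -44.0 kcal/mol, and the exo meta path, -43.5 kcal/mol, about the same; the endo meta path, -42.1 kcal/mol, and the endo ortho path, -41.3 kcal/mol, about the same.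

Now look at the transition states themselves. Do the two new bonds keep pace on each path? In rising order of the synchronicity at the transition state: the endo ortho path, 0.74, and the exo ortho path, 0.78, about the same; the endo meta path, 0.89, and the exo meta path, 0.90, about the same. Inside the ortho pair, at the transition state of the endo ortho path, C1-C2 is less advanced than C6-C5, and at the transition state of the exo ortho path, C6-C5 is further along than C1-C2.

The charges come next, and the atoms to look at are the two ends of the chain, C6 with its methylene group and C1 with its nitro group. At C6, in rising order of the charge on C6 at the transition state: the endo ortho path, -0.24 e, and the exo ortho path, -0.24 e, about the same; the endo meta path, -0.21 e, and the exo meta path, -0.21 e, about the same. At C1, in rising order of the charge on C1 at the transition state: the endo meta path, -0.12 e, and the exo meta path, -0.12 e, about the same; the endo ortho path, -0.09 e, and the exo ortho path, -0.08 e, about the same.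

Does the charge on C6 at the transition state go along with the barrier?

Among the four paths, in every pair that differs in both, the lower barrier in electronic energy above the separated molecules at ωB97M-V/def2-TZVP//B3LYP-D3(BJ)/def2-SVP in the gas phase goes with the less negative charge on C6 at the transition state.

And the charge on C1 at the transition state?

Among the four paths, in every pair that differs in both, the lower barrier in electronic energy above the separated molecules at ωB97M-V/def2-TZVP//B3LYP-D3(BJ)/def2-SVP in the gas phase goes with the more negative charge on C1 at the transition state.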